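`[Rh+2:1]<-1<-2<-3<-4(<-[c]5([c-]4([c]1(C)[c]2(C)[c]35C)C)C)(<-[n:6]1c(-c2ccccc2O)cc(cc1-c1[cH:4]c(ccc1)O)-c1cccnc1)[O:3]C(=[O:5])C`

The organic partner is a pyridine held on Rh1 through its nitrogen N6; one flank of that ring carries a hydroxyphenyl arm, the other flank carries the hydroxyphenyl ring that holds C4 and H4, and the far position carries a pyridyl ring. The step runs as follows: `[Rh+2:1]<-1<-2<-3<-4(<-[c]5([c-]4([c]1(C)[c]2(C)[c]35C)C)C)(<-[n:6]1c(-c2ccccc2O)cc(cc1-c1[cH:4]c(ccc1)O)-c1cccnc1)[O:3]C(=[O:5])C>>[Rh+2:1]<-1<-2<-3<-45(<-[c-]6([c]4([c]3(C)[c]1([c]62C)C)C)C)(<-[n:6]1c(cc(-c2cnccc2)cc1-c1[c:4]5c(O)ccc1)-c1ccccc1O)<-[O:3]=C(C)[OH:5]` What happens here is a metalation of an aromatic carbon by rhodium, with the proton passed to a bound carboxylate. As drawn, Rh1-C4 and H4-O5 form, and C4-H4 breaks. The source of coordinates and energies is OrbMol v2 (a neural network potential). The ligands on Rh1 at the start include pentamethylcyclopentadienyl and acetate, with O3 as the acetate oxygen on the metal and O5 as its free partner. It is not drawn, but at the start C4 is in contact with Rh1. The system carries one positive charge in all, and no counterion was included.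

The forecaster, given the structures, the kind of step and a remark on the starting form and no number, reasoned that C4 already touching Rh1 made the start a pre-organised side-on complex, with O5 pointed at H4, and it pictured a short, concerted proton shuttle through a ring rather than a long climb. It weighed the electron-rich methylated ring, which made the metal less electrophilic, against the positive charge and the chelate from N6, and judged that they compensated. It took the hydroxy group beside C4 to add electron density at that carbon and help the metal attack, at the cost of slight crowding. It also allowed that the neighbouring phenol arm might hydrogen-bond to the acetate, steady the start and raise the barrier a little. For the product it saw a strong rhodium-aryl bond in a metallacycle, with neutral acetic acid held through O3, and it reckoned the lost carbon-hydrogen bond and the basic carboxylate roughly repaid, with a modest gain from the chelate, so that the step came out mildly downhill. At the transition state it pictured Rh1-C4 already near its final length and C4-H4 well stretched, with the proton roughly midway to O5.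

The calculation gave the geometry first. C4-H4 passes from 1.09 Å before the step to 1.31 Å at the saddle point, and at the transition state H4-O5 is 1.32 Å, after the step 0.98 Å. At the saddle point Rh1-C4 measures 2.19 Å; it is 2.54 Å before the step and 2.03 Å after the step. The angle C4-H4-O5 is 171° at the saddle point, and the angle O3-Rh1-C4 measures 94° in the transition structure. Before the step Rh1-O3 is 2.06 Å, at the transition state 2.12 Å, after the step 2.19 Å. The angle N6-Rh1-C4 passes from 76° in the transition structure to 78° after the step. The guess for Rh1-C4 at the transition state, 2.15 Å, came out 0.04 Å too short, and the forecast of 1.35 Å for C4-H4 at the saddle proved 0.04 Å too long.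

OrbMol v2 imitates ωB97M-V/def2-TZVPD, and a small network trained at this level on like steps corrected its electronic energies. Zero-point energy is not part of the electronic energies, while a hydrogen moves in this step. Gas-phase electronic energy is meant, counted from the starting form. The path climbs over a 7.0 kcal/mol barrier. The path was traced from a single starting conformer. For the barrier the forecast stood at 9.0 kcal/mol, 2.0 kcal/mol too high. Opening the carboxylate chelate comes before this step and is not in the barrier. The second minimum sits 8.4 kcal/mol below the first, and the same profile holds a barrier of 15.4 kcal/mol for the way back. On end minus start the forecaster named -3.0 kcal/mol, which is 5.4 kcal/mol too high. Only this one step of the cycle was computed.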